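Bonds to make and break, by atom label, for `[N-:2]=[N+:8]=[O:7].CCOC[C:9]#[CH:6]>>CCOC[c:9]1[n:2][n:8][o:7][cH:6]1`. The step drawn here, read from left to right, is a 1,3-dipolar cycloaddition of nitrous oxide to an alkyne. O7-C6 and N2-C9 are the two new bonds on the product side, and nothing breaks outright. C6-C9, a triple bond on the left, and O7-N8 and N8-N2, both double bonds on the left, all stand as ring bonds on the right. The left side has two molecules. Nitrous oxide is a chain of three atoms, N2, N8 and O7, with the formal negative charge on N2 and the formal positive charge on N8. The other molecule is an alkyne and an ether at once: C6 carries one hydrogen, and C9 carries a methylene that leads through an oxygen to an ethyl group. The right side is one uncharged molecule, with a five-membered ring running O7, N8, N2, C9, C6. The energies are electronic, in the gas phase; both levels are run on one set of geometries, from B3LYP-D3(BJ)/def2-SVP; reaction energies are differences between the separate, relaxed molecules of the two sides. For this step the calculation gives a reaction energy of -42.7 kcal/mol at M06-2X/def2-TZVP and of -45.7 kcal/mol at ωB97M-V/def2-TZVP: a shift of -3.0 kcal/mol. For this class (119 counted steps), the shift has its median at -3.3 kcal/mol; -3.9 kcal/mol to -3.0 kcal/mol holds eight of ten; this step is among those counted and lies at the upper end of that span. For a further step of this class, the estimate of the reaction energy at ωB97M-V/def2-TZVP is the value at M06-2X/def2-TZVP less 3.3 kcal/mol; 0.6 kcal/mol is the margin, as far as that span reaches from the median; the margin tells how well the one level can stand in for the other in this class, not how accurate either is. On this step: -42.7 kcal/mol less 3.3 kcal/mol gives -46.0 kcal/mol; the calculation at ωB97M-V/def2-TZVP has -45.7 kcal/mol, 0.3 kcal/mol away, inside the margin; taken over unchanged, the value at M06-2X/def2-TZVP would lie 3.0 kcal/mol from the one at ωB97M-V/def2-TZVP.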